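`C=C(C)[N@H+:3]([O-:1])[C:9](N)=O`

C9-O1 forms and N3-C9 breaks in this reaction: `C=C(C)[N@H+:3]([O-:1])[C:9](N)=O>>C=C(C)[NH:3][O:1][C:9](N)=O`. A carbon-oxygen bond forms and a carbon-nitrogen bond breaks: this pattern the step shares with the other members of its class, steps that start from one molecule, all from a public data set, all recomputed alike. Membership goes by the changing bonds and by which of them share an atom, not by what else the molecule bears; the largest member has 10 non-hydrogen atoms.

What is the reactant? It is one overall neutral molecule with two formal charges on neighbouring atoms: plus on N3 and minus on O1.

What sits at the reacting atoms? N3 carries four bonds: to O1, to C9, to one hydrogen, and to a propenyl group through its substituted alkene carbon, which also bears a methyl group and a double bond to a methylene end. O1 is bonded to N3 alone. C9 is the carbonyl carbon of a carbamoyl group, with a double bond to its own oxygen, a single bond to an amino group, and N3 as its third neighbour.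

Which atom stands in both changing bonds? That atom is C9, and its old and new partners, N3 and O1, are bonded to each other.

What is new in the product? C9-O1 is the new bond, and N3-C9 is lost. The carbamoyl group now sits on O1, which has two neighbours and no formal charge. N3 now has no formal charge; its neighbours are O1, one hydrogen and the propenyl group.

Both barriers are electronic energies in the gas phase, counted from the minimum at the reactant end of the path, on geometries from B3LYP-D3(BJ)/def2-SVP. 21.8 kcal/mol at B3LYP-D3(BJ)/def2-SVP, 20.5 kcal/mol at ωB97M-V/def2-TZVP: this step's barrier moves by -1.3 kcal/mol between the two. For that change the class's median is +0.6 kcal/mol over 145 steps computed alike; eight of ten lie between -2.4 kcal/mol and +2.8 kcal/mol; this step lies inside that span. The class's median move, +0.6 kcal/mol, is smaller than the allowance, so it is the allowance that counts; take the barrier at B3LYP-D3(BJ)/def2-SVP of a next step computed alike and add the median of its class; the barrier at ωB97M-V/def2-TZVP should lie within 3.0 kcal/mol of that: it held in eight of ten or more of these steps. With nothing added this step's barriers at B3LYP-D3(BJ)/def2-SVP and at ωB97M-V/def2-TZVP lie 1.3 kcal/mol apart; the sum with the median, 22.4 kcal/mol, is 1.9 kcal/mol off, within the allowance; on this step the median added makes the miss larger, not smaller. This step is itself among the 145 steps counted.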